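`COC(=O)[C:4]#[N+:6][N-:3]C.CC(=O)[N:5]=[C:2]=O`

The bonds to be made are C4-N5 and N3-C2, in the reaction `COC(=O)[C:4]#[N+:6][N-:3]C.CC(=O)[N:5]=[C:2]=O>>COC(=O)[c:4]1[n:6][n:3](C)[c:2](=O)[n:5]1C(C)=O`. As drawn, from left to right, this step is a 1,3-dipolar cycloaddition of a nitrile imine to an isocyanate. Take nothing in that line on trust and read it atom by atom. In `C[N-:3][N+:6]#[C:4]C(=O)OC`, C4 carries the ester group and is drawn with a triple bond to N6, which bears the formal plus charge. N6 is joined to N3, which bears the formal minus charge and the methyl group. In `CC(=O)[N:5]=[C:2]=O`, N5 carries the acetyl group and is drawn double to C2, and C2 is drawn double to its oxygen. The new bonds join the two ends of the chain of C4, N6 and N3 to the two atoms N5 and C2. That closes a ring of five atoms in `COC(=O)[c:4]1[n:6][n:3](C)[c:2](=O)[n:5]1C(C)=O`: C4, N6, N3, C2 and N5. Nothing is drawn as coming apart: N3 stays on N6, C4 stays on N6, and N5 stays on C2, all three pairs inside the ring. The acetyl group stays on N5, the methyl group on N3 and the ester group on C4, and C2 keeps its oxygen as a ring carbonyl group. N5-C2 drops to a single bond, and C4-N6 drops from a triple to a double bond.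

A drawing carries atoms and bonds; distances and energies have to come from the calculation. Energies are given in electronic energy at B3LYP-D3(BJ)/def2-SVP in the gas phase and a barrier is counted from the complex of the two partners, unless something else is named. Bond orders are Wiberg bond orders in the IAO basis and charges are IAO charges.

How far apart are C4 and N5 on the climb, and N3 and C2? The point at 24% of the stretch of the path in which the bonds change has an electronic energy at B3LYP-D3(BJ)/def2-SVP in the gas phase of 14.8 kcal/mol above the complex of the two partners, with 2.69 Å for C4-N5 (bond order 0.06), 2.01 Å for N3-C2 (0.29). Where does the transition state lie? The transition state lies at 34% of the stretch of the path in which the bonds change. How high is that point, then? The calculation gives a barrier of 15.8 kcal/mol in electronic energy above the complex of the two partners at B3LYP-D3(BJ)/def2-SVP in the gas phase. Set beside it is a barrier of 16.4 kcal/mol in electronic energy above the complex of the two partners at ωB97M-V/def2-TZVP//B3LYP-D3(BJ)/def2-SVP in the gas phase. How much of their change have the two forming bonds made at the transition state? The two forming bonds have made 24% of their change in bond order at the transition state, on average: by that measure (under 40% early, over 60% late) it is early; where it lies on the way, in per cent of the stretch, is another measure. The path runs in one stage.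

What do C4-N5 and N3-C2 look like on the way down? The point at 75% of the stretch of the path in which the bonds change has an electronic energy at B3LYP-D3(BJ)/def2-SVP in the gas phase of 12.9 kcal/mol below the complex of the two partners, with 1.91 Å for C4-N5 (bond order 0.78), 1.45 Å for N3-C2 (0.97). The point at 75% of that stretch is not the path's end: its energy stands 53.6 kcal/mol above the minimum at the product end of the path. The step has a reaction energy that comes to -66.5 kcal/mol in electronic energy between the minima at the two ends of the path at B3LYP-D3(BJ)/def2-SVP in the gas phase.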